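Bonds to make and break, by atom label, in `OC1[CH:3]([CH:9]=[CH2:4])[CH:6]1[NH2:1]>>[H]/[N:1]=[CH:6]/C(O)/[CH:3]=[CH:9]\[CH3:4]`: C4-H1 forms, N1-H1 and C6-C3 break. This step is classed by the bonds that change in it: a carbon-hydrogen bond forms, a carbon-carbon bond breaks, a hydrogen-nitrogen bond breaks, a carbon-carbon single bond becomes a double bond, a carbon-nitrogen single bond becomes a double bond and a carbon-carbon double bond becomes a single bond; the other members are steps that start from one molecule, taken from two public data sets and computed anew, that share this pattern. In the steps of one class the same bonds change and the same ones share an atom; the members have at most 10 non-hydrogen atoms. The reactant is a cyclopropanol: a three-membered carbon ring in which an unlabelled carbon carries the hydroxyl group and C3 and C6 are the other two ring members. C3 carries a vinyl group, with C9 as its inner carbon and C4 as its methylene end, joined by a double bond. C6 carries the amino group through N1, and H1 is one of the two hydrogens on N1. C3 and C6 each hold one hydrogen as well, and C6-C3 is the ring bond between them. H1 passes from N1 to C4. At the saddle point the reacting atoms form a ring of six: N1, C6, C3, C9, C4 and H1. C6-N1 rises to a double bond, giving an imine whose nitrogen keeps one hydrogen; C3-C9 rises to a double bond; C4-C9 drops to a single bond, and C4 ends as a methyl carbon. The three-membered ring is gone, and the carbon with the hydroxyl group now links C6 to C3 in an open chain. Both barriers are electronic energies in the gas phase, counted from the minimum at the reactant end of the path, on geometries from B3LYP-D3(BJ)/def2-SVP. At M06-2X/def2-TZVP this step's barrier is 26.6 kcal/mol, at ωB97M-V/def2-TZVP 26.5 kcal/mol: a move by -0.1 kcal/mol. Among the 62 steps of its class computed alike the median move is +1.4 kcal/mol; between -0.2 kcal/mol and +2.1 kcal/mol lie eight of ten: this step lies inside that span. A median move of +1.4 kcal/mol is less than the scatter around it: the allowance counts for more than the median; take the barrier at M06-2X/def2-TZVP of a next step computed alike and add the median of its class; the barrier at ωB97M-V/def2-TZVP should lie within 1.6 kcal/mol of that: the sum lay that near in eight of ten or more of the steps counted. If nothing is added, this step's barrier at M06-2X/def2-TZVP is 0.1 kcal/mol off the one at ωB97M-V/def2-TZVP; the class's median added gives a sum of 28.0 kcal/mol, 1.5 kcal/mol away: within the allowance; here the barrier at M06-2X/def2-TZVP taken as it is lies nearer than the sum. The 62 steps counted include this step.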